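How high is the barrier of this step, when I keep meeting several numbers for one and the same saddle point?

Let us begin with the drawing, `N#C[C:3]([CH:2]=[CH2:4])=[CH2:6].CN(C)C(=O)[C:5]#[CH:9]>>CN(C)C(=O)[C:5]1=[CH:9][CH2:4][CH:2]=[C:3](C#N)[CH2:6]1`. The cyano group sits on C3, which also carries the methylene end C6, and C2 links C3 to the other methylene end, C4. On the alkyne, the dimethylamide group sits on C5, and C9 carries a hydrogen. Reading across the arrow, two bonds form, C4-C9 and C6-C5, and a six-membered ring closes. C2-C3 rises to a double bond, while C4-C2 and C3-C6 drop to a single bond. C9-C5, drawn triple on the left, is drawn double on the right.

The step drawn here, read from left to right, is a Diels-Alder reaction with an alkyne as the dienophile.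

Turning an acyl group about its bond to the alkyne carbon can give more than one saddle point, and only one of them is given here, so its barrier is not shown to be the lowest; a check of eight reactions of amide, aldehyde, trifluoromethyl ketone and diester alkynes (b3lyp-d3bj with def2-svp, up to five starts each) found two to four, the two lowest about the same in height on six, close on two.

Now, what might one say from the structures alone? The forecaster reasoned that the cyano group would pull electron density out of the diene and make it a poorer donor. It reasoned that the amide on C5 would activate the alkyne only modestly. The frontier-orbital gap should then stay large, and the barrier should stand well above that of a typical activated pair. The forecaster thought an alkyne a less reactive partner than a matched alkene because the transition state would bend the linear carbon chain. The forecaster judged the drawn orientation to be the less favoured of the two and expected that to nudge the barrier up further. The forecaster expected a strongly exothermic step because it thought the alkyne pi bond weak relative to the new sigma bonds.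

Before any number, we need to fix what is being quoted. Unless something else is named, barriers are counted from the separated molecules and given in electronic energy, in the gas phase, at ωB97M-V/def2-TZVP//B3LYP-D3(BJ)/def2-SVP. On that footing the calculation arrives at a barrier that comes to 16.4 kcal/mol in electronic energy above the separated molecules at ωB97M-V/def2-TZVP//B3LYP-D3(BJ)/def2-SVP in the gas phase. The blind forecast of 26.0 kcal/mol for the barrier in electronic energy above the separated molecules at ωB97M-V/def2-TZVP//B3LYP-D3(BJ)/def2-SVP in the gas phase turned out 9.6 kcal/mol too high.

Next comes the starting point of the count. The partners also meet in a complex at the reactant end of the path, and that minimum is a zero of its own. The same saddle point also has a barrier that comes to 21.1 kcal/mol in electronic energy above the complex of the two partners at ωB97M-V/def2-TZVP//B3LYP-D3(BJ)/def2-SVP in the gas phase. The level of the geometries has its own gap between these two zeros. Counted from the complex of the two partners the barrier in electronic energy at B3LYP-D3(BJ)/def2-SVP in the gas phase is 6.3 kcal/mol higher than counted from the separated molecules. The depth of the complex is no sharp number here: in a double-zeta basis close partners borrow each other's basis functions, and that lowers both the complex and the transition state by a few kcal/mol against the separated molecules.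

Now let us hold the structures fixed and change only the method of the energy. Level after level on the same structures (the saddle point and the minima on both sides, from B3LYP-D3(BJ)/def2-SVP), the barrier in electronic energy above the separated molecules in the gas phase reads 10.8 kcal/mol at B3LYP-D3(BJ)/def2-SVP, 13.5 kcal/mol at B3LYP-D3(BJ)/def2-TZVP, 14.9 kcal/mol at M06-2X/6-311+G(d,p), 16.1 kcal/mol at M06-2X/def2-TZVP and 16.4 kcal/mol at ωB97M-V/def2-TZVP. Each reading can also be set against the first one. With B3LYP-D3(BJ)/def2-SVP as the reference, B3LYP-D3(BJ)/def2-TZVP//B3LYP-D3(BJ)/def2-SVP gives a barrier, counted from the separated molecules, that is 2.7 kcal/mol higher, in electronic energy in the gas phase. Turning to the other functional, with B3LYP-D3(BJ)/def2-SVP as the reference, M06-2X/6-311+G(d,p)//B3LYP-D3(BJ)/def2-SVP gives a barrier, counted from the separated molecules, that is 4.1 kcal/mol higher, in electronic energy in the gas phase. With that functional's other basis set, with B3LYP-D3(BJ)/def2-SVP as the reference, M06-2X/def2-TZVP//B3LYP-D3(BJ)/def2-SVP gives a barrier, counted from the separated molecules, that is 5.3 kcal/mol higher, in electronic energy in the gas phase.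

Last, the surroundings enter through continuum models. Going from the gas phase to a conductor-like polarizable continuum model of acetonitrile at B3LYP-D3(BJ)/def2-SVP, in electronic energy, raises the barrier, counted from the separated molecules, by 1.1 kcal/mol. With the other model of that solvent, going from the gas phase to the SMD (solvation model based on density) continuum model of acetonitrile at B3LYP-D3(BJ)/def2-SVP, in electronic energy, moves the barrier, counted from the separated molecules, by 0.2 kcal/mol: the two values count as about the same. For the second solvent, going from the gas phase to a conductor-like polarizable continuum model of toluene at B3LYP-D3(BJ)/def2-SVP, in electronic energy, moves the barrier, counted from the separated molecules, by 0.5 kcal/mol: the two values count as about the same. With its other model, going from the gas phase to the SMD (solvation model based on density) continuum model of toluene at B3LYP-D3(BJ)/def2-SVP, in electronic energy, moves the barrier, counted from the separated molecules, by 0.2 kcal/mol: the two values count as about the same.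

That leaves the place where the step leads. The path shows a -61.1 kcal/mol reaction energy in electronic energy between the minima at the two ends of the path at B3LYP-D3(BJ)/def2-SVP in the gas phase. The same path has a -60.6 kcal/mol reaction energy in electronic energy between the minima at the two ends of the path at ωB97M-V/def2-TZVP//B3LYP-D3(BJ)/def2-SVP in the gas phase. The two sides show a -66.3 kcal/mol reaction energy in electronic energy between the separate, relaxed molecules of the two sides at ωB97M-V/def2-TZVP//B3LYP-D3(BJ)/def2-SVP in the gas phase. The blind forecast of -45.0 kcal/mol for the reaction energy in electronic energy between the separate, relaxed molecules of the two sides at ωB97M-V/def2-TZVP//B3LYP-D3(BJ)/def2-SVP in the gas phase turned out 21.3 kcal/mol too high.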